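`C[B:8](c1ccc([N+](=O)[O-])cc1)[CH2:4][C:1]#[N:6]`

Boron B8 carries three groups in both reactants: a methyl group, an aryl ring and a methylene carbon, C4, which leads on to the cyano group of C1 and N6. The reaction as drawn for the 4-nitrophenyl member is `C[B:8](c1ccc([N+](=O)[O-])cc1)[CH2:4][C:1]#[N:6]>>C[B:8](c1ccc([N+](=O)[O-])cc1)[N:6]=[C:1]=[CH2:4]`. The other reactant is `C[B:8]([CH2:4][C:1]#[N:6])c1ccc(C)cc1`, with a 4-methylphenyl ring in that place. B8-N6 forms and B8-C4 breaks in the same step. C4-C1 rises to a double bond, and C1-N6, drawn triple in the reactant, is drawn double in the product.

The one change is the para group of the ring. The ring itself sits on B8, an atom that gains one bond and loses another. The nitro or methyl group stands on the ring carbon opposite the one bonded to B8.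

What should such a change do? The forecaster pictured a transition state with boron bonded in part to both C4 and N6. It reasoned that the nitrogen lone pair would donate density to boron and that C4 would take on carbanion character. It thought that a boron poorer in electrons would welcome that donation. The forecaster reasoned that the nitro group would pull density out of the ring and out of the empty boron orbital, while the methyl group would feed density in. The forecaster expected the 4-nitrophenyl member to have the lower barrier. The forecaster guessed a figure for the gap as well. It reasoned that the para group would act only through a ring that would be a spectator on boron.

The setting, unless another is named: electronic energy, ωB97M-V/def2-TZVP//B3LYP-D3(BJ)/def2-SVP, the gas phase, with a barrier measured from the reactant at its lowest located minimum. On the order of the two members, the blind forecast that the 4-nitrophenyl member would have the lower barrier holds: the barrier in electronic energy above the reactant at its lowest located minimum at ωB97M-V/def2-TZVP//B3LYP-D3(BJ)/def2-SVP in the gas phase for the 4-nitrophenyl member, 25.0 kcal/mol, is lower than that for the 4-methylphenyl member, 27.8 kcal/mol. The blind forecast of 1.5 kcal/mol for the gap by which the 4-nitrophenyl member would lie below the other, both barriers taken in electronic energy above the reactant at its lowest located minimum at ωB97M-V/def2-TZVP//B3LYP-D3(BJ)/def2-SVP in the gas phase, came out 1.3 kcal/mol too small, which counts as a hit.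

Now the barriers themselves. In the calculation, the barrier in electronic energy above the reactant at its lowest located minimum at ωB97M-V/def2-TZVP//B3LYP-D3(BJ)/def2-SVP in the gas phase of the 4-methylphenyl member lies 2.8 kcal/mol above that of the 4-nitrophenyl member.

Next come the transition states of the two members. The aryl ring stands on B8, the atom shared by the forming and the breaking bond. B8-N6 is the bond to ask about, then B8-C4, and then the charges on B8, C4 and N6. Bond orders are Wiberg bond orders in the IAO basis and charges are IAO charges, at B3LYP-D3(BJ)/def2-SVP. In the optimised structures, the two members are about the same in the B8-N6 distance, the B8-C4 distance, the charge on B8, the charge on C4 and the charge on N6, all at the transition state. The transition state is central in both members.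

Where does the step end? The 4-nitrophenyl member arrives at `C=C=NB(C)c1ccc([N+](=O)[O-])cc1` and the 4-methylphenyl member at `C=C=NB(C)c1ccc(C)cc1`. Between these ends and their reactants, the reaction energy in electronic energy between the reactant and the product, each at its lowest located minimum at ωB97M-V/def2-TZVP//B3LYP-D3(BJ)/def2-SVP in the gas phase for the 4-methylphenyl member, 0.1 kcal/mol, is higher than that for the 4-nitrophenyl member, -1.8 kcal/mol.

A second pair of barriers can stand beside the first for the reader to compare: the barrier in electronic energy above the reactant at its lowest located minimum at B3LYP-D3(BJ)/def2-SVP in the gas phase for the 4-methylphenyl member, 28.5 kcal/mol, is higher than that for the 4-nitrophenyl member, 25.4 kcal/mol.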